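`[CH2:5]=[N+:8]=[N-:4].COC(=O)C[C:3]#[CH:7]`

In the alkyne, C3 carries a side chain in which a methylene carbon links it to the methyl ester group, and C7, the terminal carbon, carries a hydrogen. The ester group therefore stands one carbon away from a reacting atom. In the diazo compound, C5 is a methylene end bound to N8, the central nitrogen with the formal positive charge, and N4 is the terminal nitrogen with the formal negative charge. The reaction as drawn is `[CH2:5]=[N+:8]=[N-:4].COC(=O)C[C:3]#[CH:7]>>COC(=O)C[C:3]1=[CH:7][N:4]=[N:8][CH2:5]1`. Two bonds form, C5-C3 and N4-C7, and the substituted alkyne carbon thus meets the methylene end, while the terminal alkyne carbon meets the terminal nitrogen. As drawn, C5-N8 drops to a single bond and C3-C7 drops to a double bond. The product holds a five-membered ring: the diazo compound brings three ring atoms, C5, N8 and N4, and the alkyne brings two, C3 and C7. The side chain stays on C3, C7 keeps its hydrogen, and N8 remains between C5 and N4. The drawn product carries no formal charges, and the ester group is drawn alike on both sides of the arrow. The step drawn here, read from left to right, is a 1,3-dipolar cycloaddition of a diazo compound to an alkyne.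

The position and the height of the transition state lie beyond the drawing. Unless the sentence names something else, read every energy as electronic energy at B3LYP-D3(BJ)/def2-SVP in the gas phase and every barrier as measured from the complex of the two partners. Bond orders are Wiberg bond orders in the IAO basis and charges are IAO charges.

Where does the transition state lie? The transition state is reached at 30% of the stretch of the path in which the bonds change. The pairs of atoms to look at there are C5 with C3 and N4 with C7. 30% into the stretch of the path in which the bonds change, the electronic energy at B3LYP-D3(BJ)/def2-SVP in the gas phase stands at 18.6 kcal/mol above the complex of the two partners; C5-C3 is 2.23 Å long (bond order 0.31), N4-C7 is 2.35 Å long (0.26). How high is the barrier of this step? The calculation gives an 18.6 kcal/mol barrier above the complex of the two partners, in electronic energy at B3LYP-D3(BJ)/def2-SVP in the gas phase. Beside it stands a 20.4 kcal/mol barrier above the complex of the two partners, in electronic energy at ωB97M-V/def2-TZVP//B3LYP-D3(BJ)/def2-SVP in the gas phase. How far along their way do the forming bonds stand at the transition state? Early or late is judged here by the bond orders: on average the two forming bonds have come 26% of their way at the transition state (early under 40%, late over 60%), which makes it early; the place on the way, in per cent of the stretch, is a second measure. The path runs in one stage.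

The next place to look is again at the pairs C5 with C3 and N4 with C7. 74% into the stretch of the path in which the bonds change, the electronic energy at B3LYP-D3(BJ)/def2-SVP in the gas phase stands at 17.4 kcal/mol below the complex of the two partners; C5-C3 is 1.65 Å long (bond order 0.91), N4-C7 is 1.94 Å long (0.77). At 74% of that stretch the path is not yet at its end: the energy there lies 33.0 kcal/mol above the minimum at the product end of the path. For the step as a whole, the calculation finds a reaction energy of -50.4 kcal/mol between the minima at the two ends of the path, in electronic energy at B3LYP-D3(BJ)/def2-SVP in the gas phase.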